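`C[Si](C)(C)[C:7](/[CH:4]=[CH:3]\[CH:9]=[CH2:8])=[O:1]`

On any scheme, the first thing I look at is what hangs on the carbonyl. The trimethylsilyl group sits directly on C7, the carbonyl carbon, with O1 as the carbonyl oxygen, and the only other substituent on C7 is a four-carbon chain running C4, C3, C9, C8. The reaction as drawn is `C[Si](C)(C)[C:7](/[CH:4]=[CH:3]\[CH:9]=[CH2:8])=[O:1]>>C[Si](C)(C)[C:7]1=[CH:4][CH:3]=[CH:9][CH2:8][O:1]1`.

Walk along the chain from C7. C4 and C3 each carry one hydrogen and share a double bond, C3 is joined to C9 by a single bond, and C9 shares a second double bond with C8, a methylene end with no substituent. Three double bonds therefore stand in a row, joined by single bonds: C7-O1, C3-C4 and C8-C9. The C3-C4 double bond is drawn cis, with C7 and C9 on the same side of it. O1 and C8 are the two ends of this run of six atoms.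

Now the right-hand side. O1 is bonded to C8, so a six-membered ring closes. The C8-O1 bond is the one new bond, and no bond breaks outright. Everything else is a reshuffling of the double bonds. C7-O1 drops to a single bond, C3-C4 drops to a single bond, and C8-C9 drops to a single bond. C4-C7 rises to a double bond, and so does C3-C9. The carbonyl is gone, and the oxygen is now a ring oxygen between C7 and C8. The trimethylsilyl group stays on C7, which is now a ring carbon in a double bond to C4. C8 is now the ring's methylene group, bonded to O1 and C9.

What a chemist planning this wants next is the height of the barrier to this ring closure.

No structure was relaxed in a solvent: each number there rests on single points at the gas-phase geometries and is set against the gas phase; energies are electronic, at B3LYP-D3(BJ)/def2-SVP, the barrier counted from the minimum at the reactant end of the path; 0.5 kcal/mol or less counts as about the same.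

The calculation finds a barrier of 11.7 kcal/mol in the gas phase for this ring closure.

In acetonitrile the conductor-like model raises the barrier by 0.6 kcal/mol and SMD lowers it by 0.1 kcal/mol: the second counts as about the same as in the gas phase.

In toluene the conductor-like model raises the barrier by 0.3 kcal/mol and SMD lowers it by 0.3 kcal/mol: both count as about the same as in the gas phase.

In the conductor-like model the barrier comes out about the same in acetonitrile and in toluene: 0.3 kcal/mol apart.

Charges are IAO charges.

The labelled atoms are, as drawn, the carbonyl oxygen O1, the carbonyl carbon C7 and the chain carbons C4, C3, C9 and C8, and the bonds that change at them are C8-O1, C7-O1, C4-C7, C3-C4, C3-C9 and C8-C9.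

The labelled atoms bear about as much charge, whatever its sign, at the transition state as at the reactant end of the path.

Of every 100 steps computed alike whose labelled atoms bear about as much charge, signs aside, at the transition state, acetonitrile in the conductor-like model lowers the barrier in 51, leaves it about the same in 33 and raises it in 16: this step is one of the 16 with the higher barrier; in SMD acetonitrile leaves this step's barrier about the same.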